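Trace the step `C=C[C:1]#[N+:9][O-:3].CCN(C)[C:2]#[N:6]>>C=C[c:1]1[n:9][o:3][c:2](N(C)CC)[n:6]1` from the two reactants to the ring, and state which bonds change, where the transition state lies and how high the barrier is.

The left-hand partner `C=C[C:1]#[N+:9][O-:3]` has a vinyl group on C1. C1 is triple-bonded to N9, which carries the formal positive charge, and N9 holds O3, which carries the formal negative charge. The right-hand partner `CCN(C)[C:2]#[N:6]` has a nitrogen on C2 that bears one methyl and one ethyl group, and C2 is triple-bonded to N6. In the product `C=C[c:1]1[n:9][o:3][c:2](N(C)CC)[n:6]1` the vinyl group still sits on C1 and the amino group still sits on C2. The drawing therefore asks for two new bonds: C1-N6 forms and O3-C2 forms. The product holds a ring of five atoms: C1, N9, O3, C2 and N6. In that ring N6 stands between C1 and C2, and the other way round C1 is linked to C2 through N9 and O3. C1-N9 and N6-C2 are triple bonds on the left and ring bonds on the right.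

As drawn, from left to right, this step is a 1,3-dipolar cycloaddition of a nitrile oxide to a nitrile.

For everything along the path, the level is B3LYP-D3(BJ)/def2-SVP in the gas phase and the energies are given in electronic energy, unless something else is named; a barrier is counted from the complex of the two partners. Throughout, bond orders are Wiberg bond orders in the IAO basis.

Where does the transition state lie? The transition state lies at 24% of the stretch of the path in which the bonds change. Watch C1 with N6 and O3 with C2: at 24% of the stretch of the path in which the bonds change the electronic energy at B3LYP-D3(BJ)/def2-SVP in the gas phase is 16.1 kcal/mol above the complex of the two partners, with C1-N6 at 2.02 Å (bond order 0.31), O3-C2 at 2.43 Å (0.15).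

How high is the barrier? The calculation has a barrier in electronic energy above the complex of the two partners at B3LYP-D3(BJ)/def2-SVP in the gas phase that comes to 16.1 kcal/mol. Beside it stands a barrier in electronic energy above the complex of the two partners at ωB97M-V/def2-TZVP//B3LYP-D3(BJ)/def2-SVP in the gas phase that comes to 18.2 kcal/mol.

How far have the two new bonds come at the transition state? The two forming bonds have made 20% of their change in bond order at the transition state, on average: by that measure (under 40% early, over 60% late) it is early; where it lies on the way, in per cent of the stretch, is another measure.

Do C1-N6 and O3-C2 change together or one after the other? Along the path C1-N6 changes before O3-C2. At what point does each of them reach the middle of its change? C1-N6 reaches half of its change at 40% of the stretch of the path in which the bonds change, and O3-C2 reaches half of its change at 67% of that stretch. Along the path the bonds change in one stage.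

Look once again at C1 with N6 and O3 with C2: at 74% of the stretch of the path in which the bonds change the electronic energy at B3LYP-D3(BJ)/def2-SVP in the gas phase is 19.3 kcal/mol below the complex of the two partners, with C1-N6 at 1.42 Å (bond order 1.07), O3-C2 at 1.86 Å (0.65). The point at 74% of that stretch is not the path's end: its energy stands 35.5 kcal/mol above the minimum at the product end of the path. The step comes with a -54.8 kcal/mol reaction energy in electronic energy between the minima at the two ends of the path at B3LYP-D3(BJ)/def2-SVP in the gas phase.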